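Take the drawing first, and ask what it can vouch for: `C[S@:1](=O)[O:8][CH2:6][C:5]#[C:9]C1CC1>>C[S@:1](=O)(=[O:8])[C:9](C1CC1)=[C:5]=[CH2:6]`. S1 carries a methyl group and a second oxygen, and it is tied through O8 to the methylene carbon C6. C6 stands on the alkyne carbon C5, and the other alkyne carbon, C9, bears the cyclopropyl group. As drawn, from left to right, this step is a [2,3] rearrangement of a propargyl sulfinate to an allenyl sulfone.

What has to change? C9-S1 forms and C6-O8 breaks. As drawn, C5-C6 rises to a double bond, O8-S1 rises to a double bond, and C9-C5 drops to a double bond. At the transition state the reacting atoms form a ring of five atoms.

What could be foreseen from the structures alone? The forecaster expected the cyclopropyl group on C9 to have no clear net effect on the barrier. The forecaster reasoned that C6-O8 should be stretched at the transition state as a weak bond to a propargylic carbon ready to ionise. The forecaster expected a long C9-S1 at the transition state from the size of sulfur and a loose ring geometry. The forecaster concluded that the breaking of C6-O8 should run ahead of the forming of C9-S1.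

So the first thing to check is the geometry. The optimised saddle point has 2.39 Å for C9-S1 and 2.01 Å for C6-O8 at the transition state. The forecast of 2.55 Å for C9-S1 came out 0.16 Å too long. On the breaking bond, the forecast of 2.05 Å for C6-O8 came out 0.04 Å too long, which counts as a hit. The two ends of the path supply the yardsticks: C6-O8 measuring 1.44 Å at the reactant end of the path and C9-S1 measuring 1.82 Å at the product end of the path.

Can two different bonds be put on one scale? Bond orders are Wiberg bond orders in the IAO basis and charges are IAO charges, at B3LYP-D3(BJ)/def2-SVP. On that scale, C9-S1 has covered 37% of the way to its product bond order at the transition state, while C6-O8 has covered 59% of the way to its product bond order. On average the two forming and breaking bonds stand at 48% of their change in bond order, and the saddle point is central. For the remaining bonds of the ring, the calculation has a bond order of 1.47 for C5-C6 at the transition state, a bond order of 2.27 for C9-C5 and a bond order of 1.01 for O8-S1.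

Which bond moves on the path in what sequence? Along the path C9-S1 lags behind C6-O8. The blind forecast that C6-O8 would be further along than C9-S1 at the transition state holds: at the transition state, C6-O8 is further along than C9-S1. Does anything pause on the way? The path runs in one stage.

Only now can the height be asked for, and its terms must be fixed beforehand: energies are given in free energy (harmonic, 1 M) at ωB97M-V/def2-TZVP//B3LYP-D3(BJ)/def2-SVP in the gas phase, unless something else is named, and a barrier is counted from the minimum at the reactant end of the path. The climb to the saddle point is a barrier in free energy (harmonic, 1 M) above the minimum at the reactant end of the path at ωB97M-V/def2-TZVP//B3LYP-D3(BJ)/def2-SVP in the gas phase that comes to 32.3 kcal/mol. The blind forecast of 26.0 kcal/mol for the barrier in free energy (harmonic, 1 M) above the minimum at the reactant end of the path at ωB97M-V/def2-TZVP//B3LYP-D3(BJ)/def2-SVP in the gas phase came out 6.3 kcal/mol too low. And where does the step end? The computed path closes with a reaction energy in free energy (harmonic, 1 M) between the minima at the two ends of the path at ωB97M-V/def2-TZVP//B3LYP-D3(BJ)/def2-SVP in the gas phase that comes to -12.0 kcal/mol.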